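Which bonds have to change in `C=[C:7]1[C:4](=O)[NH:2][CH:9]1C>>[H]/[N:2]=[CH:9]/C.C=[C:7]=[C:4]=O`, and what does its barrier tell me about a next step of this sort?

Two bonds have to break, C9-C7 and N2-C4. Two others stay and change their order: C4-C7 rises to a double bond, and C9-N2 rises to a double bond. A class means here the same pattern of bonds that form, break or change their order, between the same elements; its members are steps of two public data sets, computed anew.

Now look at the reactant, `C=[C:7]1[C:4](=O)[NH:2][CH:9]1C`. It is one molecule built on a four-membered ring, a lactam, and the ring runs C7, C4, N2, C9 and back to C7. All four ring bonds are the bonds just named, and every ring atom is a reacting atom. C4 is the carbonyl carbon: it bears a double-bonded oxygen and stands between C7 and N2. N2 is the amide nitrogen of the ring and bears one hydrogen. C9 bears one hydrogen and a methyl group. C7 bears no hydrogen; it carries an exocyclic double bond to a methylene carbon. That double bond and the carbonyl double bond at C4 are drawn on both sides of the reaction. At the saddle point the reacting atoms form a ring of four atoms.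

The one molecule gives two. The first is the imine `[H]/[N:2]=[CH:9]/C`, whose new double bond joins C9 and N2; N2 still bears its hydrogen, and C9 its hydrogen and its methyl group. The second is `C=[C:7]=[C:4]=O`, a chain of cumulated double bonds running from the methylene carbon through C7 and C4 to the oxygen. C7 now stands between two double bonds, and C4 does too.

Geometries from B3LYP-D3(BJ)/def2-SVP; on them electronic energies in the gas phase, barriers from the minimum at the reactant end of the path. -0.9 kcal/mol: by so much this step's barrier moves from B3LYP/def2-SVP, 75.0 kcal/mol, to B3LYP-D3(BJ)/def2-SVP, 74.1 kcal/mol. Among the 85 steps of its class computed alike the median move is -0.5 kcal/mol; between -0.8 kcal/mol and +0.1 kcal/mol lie eight of ten: this step lies under the lower end of that span. The class's median move, -0.5 kcal/mol, is small: what counts on a next step of this class computed alike is the allowance: the barrier at B3LYP/def2-SVP with the median added came within 0.6 kcal/mol of the barrier at B3LYP-D3(BJ)/def2-SVP in eight of ten or more of these steps. On this step itself 75.0 kcal/mol with the median added gives 74.5 kcal/mol, 0.4 kcal/mol from the 74.1 kcal/mol at B3LYP-D3(BJ)/def2-SVP: within that allowance; that allowance is the span's longer side: a step can lie beyond the nearer end of the span and within the allowance; without the median added the miss is 0.9 kcal/mol; this step is one of the 85 steps counted.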